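The reaction as drawn is `[C@]1(C)(C(=C(C)C(S1)=O)O)C[C:3]#[CH:8].O(C)c1ccc([N:5]=[N+:2]=[N-:7])cc1>>C([C@@]1(C)C(=C(C)C(S1)=O)O)[c:3]1[cH:8][n:5]([n:2][n:7]1)-c1ccc(cc1)OC`. The forecaster thought first of the thiolactone ring with its enol hydroxyl group, which it judged almost innocent electronically. The forecaster was shown the drawings, the bonds that change, the method and what was asked, but no number. The forecaster reasoned that the ring sat one carbon away from the alkyne, and that it would act as a mildly electron-withdrawing alkyl substituent. It argued that the ring would add some bulk and would not activate the triple bond as a directly attached carbonyl group would. The para-methoxy group was thought to make the azide slightly richer in electrons, and that change should alter the barrier little against an unactivated alkyne. The forecaster reasoned that the azide and the alkyne would both have to bend substantially, and it judged that this distortion cost would dominate the barrier. A dispersion contact between the partners should trim the estimate slightly. A weak attraction between the hydroxyl group or the ring and the azide might trim it a little further. The forecaster concluded with a single figure for the barrier.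

The forecaster also reasoned that the two forming bonds would differ in length. It argued that the aryl-bearing nitrogen N5 would be the more nucleophilic end of the dipole, and that N5 would approach the terminal carbon C8. The C8-N5 bond should therefore be the shorter of the two. The N7 end should meet the substituted carbon C3, so the C3-N7 bond should be the longer.

As drawn, the step is a cycloaddition of an azide to a terminal alkyne that gives the 1,4-triazole. Between the reactants and the product, C8-N5 and C3-N7 form as new bonds. In the product, C8, C3, N7, N2 and N5 stand in one ring. The origin of both energies and geometries is a neural network potential named OrbMol v2. The potential mimics ωB97M-V with def2-TZVPD. A small network taught on like steps at the potential's target DFT level corrected both geometries and energies. The scale is gas-phase electronic energy, from the separate molecules.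

The reactants face an 18.2 kcal/mol barrier. The blind forecast of 19.0 kcal/mol for the barrier came out 0.8 kcal/mol too high. For the step as a whole, the computation shows an energy of reaction of -72.3 kcal/mol, between the isolated, relaxed molecules of the two sides. A single initial conformer lies behind the barrier.

GFN2-xTB yielded the Wiberg bond orders and the charges. The saddle point carries a C8-N5 bond order of 0.28 in the transition structure and a C3-N7 bond order of 0.28. For the bonds of the alkyne and the azide, the same structure has a C8-C3 bond order of 2.56, an N5-N2 bond order of 1.41 and an N2-N7 bond order of 2.11. The new bonds of the product ring show C8-N5 measuring 1.35 Å at the product end and a C3-N7 distance of 1.36 Å at the product end of the path.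

The optimised transition state has C8-N5 of length 2.09 Å in the transition state. The guess of 2.07 Å for C8-N5 proved 0.02 Å too short. Its other new contact shows C3-N7 measuring 2.14 Å at the saddle. The forecast of 2.22 Å for C3-N7 was 0.08 Å too long.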